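In `C[C:3]#[N+:7][N-:9]/[C:1](C)=[N:2]/C1OCCO1>>C[c:3]1[n:7][n:9][c:1](C)[n:2]1C1OCCO1`, the bond to be made is C3-N2. The step drawn here, read from left to right, is a ring closure of an N-imidoyl nitrile imine to a 4H-1,2,4-triazole. The reactant is an open chain running C3, N7, N9, C1, N2. C3 carries a methyl group and is triply bonded to N7, which bears a formal positive charge; N9, singly bonded to N7, bears a formal negative charge. C1 carries the second methyl group, is singly bonded to N9 and is doubly bonded to N2. N2 carries a dioxolane ring, attached through the ring carbon that stands between the two oxygen atoms. C3 and N2 are the two ends of the chain and share no bond in the reactant. The product is a five-membered ring of three nitrogen atoms and two carbon atoms, closed by C3-N2, and it bears no formal charge. No bond of the chain is lost on the product side. Written with alternating bonds, the ring has C3-N7 as a double bond, down from the triple bond of the reactant. N9-C1 rises to a double bond, and C1-N2 drops to a single bond. N2 is then bonded to C1, to C3 and to the dioxolane carbon. Only the level of the energy changes: the geometries are those of B3LYP-D3(BJ)/def2-SVP; each reaction energy is taken between the reactant and the product, each at its lowest located minimum; electronic energies in the gas phase are used throughout. From M06-2X/def2-TZVP to ωB97M-V/def2-TZVP this step's reaction energy goes from -55.5 kcal/mol to -58.6 kcal/mol; that is a shift of -3.1 kcal/mol. For this class (33 counted steps), the median shift is -3.8 kcal/mol, with eight of ten between -4.3 kcal/mol and -3.4 kcal/mol; this step is among those counted and lies over that span. As to a further step of the class, the reaction energy at ωB97M-V/def2-TZVP is estimated as the one at M06-2X/def2-TZVP less 3.8 kcal/mol, with a margin of 0.5 kcal/mol, as far as that span reaches from the median; such a margin covers the move from one level to the other and says nothing of the error left at the second. On this step: -55.5 kcal/mol less 3.8 kcal/mol gives -59.3 kcal/mol; the calculation at ωB97M-V/def2-TZVP has -58.6 kcal/mol, a gap of 0.7 kcal/mol, outside the margin.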